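`CS[C:7](=[S:8])[O:5][CH2:9][CH2:2]C[Si](C)(C)C>>CS[C:7]([SH:8])=[O:5].C[Si](C)(C)C[CH:2]=[CH2:9]`

`CS[C:7](=[S:8])[O:5][CH2:9][CH2:2]CC#N>>CS[C:7]([SH:8])=[O:5].N#CC[CH:2]=[CH2:9]`

The two reactions shown share their class: either one, taken from left to right as drawn, is a Chugaev elimination.

Both reactions have one molecule on the left-hand side and two on the right-hand side, and the named atoms of the two left-hand molecules are joined alike: C7 bears a methylthio group, a double bond to S8 and a single bond to O5; O5 is bound to the methylene carbon C9, and C9 to C2, which holds H2. One right-hand molecule is identical for both members and contains C7, O5, S8, H2 and the methylthio group. The other right-hand molecule is an alkene built on C2 and C9. The bond H2-S8 forms, while H2-C2 and C9-O5 break. C2-C9 rises to a double bond, O5-C7 rises to a double bond, and C7-S8 drops to a single bond. The one group that is changed stands on C2: a (trimethylsilyl)methyl group in the (trimethylsilyl)methyl member and a cyanomethyl group in the cyanomethyl member. On each side, that group is attached through its own methylene carbon directly to C2, an atom whose bonds change. The silicon atom and the cyano group are each bound to that methylene carbon, and their bonds stay as drawn.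

What is compared throughout is the electronic reaction energy at B3LYP-D3(BJ)/def2-SVP; a reaction energy is, for both members, the difference between the separate, relaxed molecules of the two sides, left-hand side subtracted from right-hand side; lower means further towards the negative; at 1.0 kcal/mol or less apart, two reaction energies are too close to call; the structures of reactants and products were optimised once, in the gas phase, and both media use them.

Taken in the gas phase, the reaction energy is 14.4 kcal/mol in the (trimethylsilyl)methyl member's case and 16.0 kcal/mol in the cyanomethyl member's; the (trimethylsilyl)methyl member's reaction energy is the lower of the two, by 1.6 kcal/mol.

The (trimethylsilyl)methyl member's reaction energy in a conductor-like polarizable continuum model of acetonitrile amounts to 13.9 kcal/mol, the cyanomethyl member's to 15.6 kcal/mol: a difference of 1.7 kcal/mol, and the (trimethylsilyl)methyl member lies lower.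

Subtracting the (trimethylsilyl)methyl member's reaction energy from the cyanomethyl member's gives the energy of a formal exchange: the cyanomethyl member's reaction forwards, the (trimethylsilyl)methyl member's backwards.

The step from the gas phase to the conductor-like model of acetonitrile changes the reaction energy of the (trimethylsilyl)methyl member by -0.5 kcal/mol and that of the cyanomethyl member by -0.4 kcal/mol; the difference reads +1.6 kcal/mol in the gas phase and +1.7 kcal/mol in the conductor-like model of acetonitrile and so changes by 0.1 kcal/mol.

For this class the count runs over 75 pairs, which draw on 92 reactions: by size, reaction energies shift by 0.9 kcal/mol in the median and differences change by 0.5 kcal/mol; eight in ten differences change by no more than 1.0 kcal/mol; a lower member can be named in the gas phase in 61 pairs: in the conductor-like model of acetonitrile the same member is lower in 57, the other in none, and the call is too close in 4; that count includes this pair.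

If the pair is a new one of this class, take the difference in the conductor-like model of acetonitrile to be its value in the gas phase: within 1.0 kcal/mol of that value eight times out of ten; in 57 of the 61 ranked pairs the lower member stays the same; one reaction energy alone shifts by 0.9 kcal/mol in the median, more than the 0.5 kcal/mol of a difference but short of double; the accuracy of the continuum model is not what these counts test.

The rule, applied to this pair, misses by 0.1 kcal/mol, within the 1.0 kcal/mol allowed; in the gas phase as in the conductor-like model of acetonitrile, the lower reaction energy belongs to the (trimethylsilyl)methyl member.

How often such an estimate holds was counted on some computed cases of the class; for further cases it may hold less often.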